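The bond to be made in `CO[C:9](=O)[C@@:1]1(C)[CH:6]=[CH:8][CH:3]=[C:5]1CC#N>>CO[C:9](=O)[C@@:5]1(CC#N)[C:1](C)=[CH:6][CH:8]=[CH:3]1` is C9-C5. The bond to be broken is C9-C1. As drawn, from left to right, this step is a [1,5]-sigmatropic shift of an acyl group around a cyclopentadiene ring. The reactant is a cyclopentadiene whose five-membered carbon ring runs through C1, C6, C8, C3 and C5. C1 is the one saturated ring carbon and carries four carbon neighbours: the ring atoms C5 and C6, a methyl group, and C9, the carbonyl carbon of a methyl ester group. The ring double bonds lie between C6 and C8 and between C3 and C5, and a single bond joins C8 to C3. C5 is a ring neighbour of C1 and bears a cyanomethyl group, while C6, C8 and C3 each bear one hydrogen. The reacting centre C9 keeps both of its oxygen atoms, so the whole ester group passes from C1 to C5. The ring double bonds shift with it: C1-C6 rises to a double bond, C3-C8 rises to a double bond, C5-C3 drops to a single bond, and C8-C6 drops to a single bond. The product has the same five ring atoms. Its saturated ring carbon is now C5, which bears the ester group and the cyanomethyl group, and C1 is now an alkene carbon with the methyl group as its one substituent. The stereocentre of the reactant is C1, and that of the product is C5. Geometries from B3LYP-D3(BJ)/def2-SVP; on them electronic energies in the gas phase, barriers from the reactant at its lowest located minimum. This step's barrier reads 32.7 kcal/mol at M06-2X/def2-TZVP and 33.9 kcal/mol at ωB97M-V/def2-TZVP, a move by +1.2 kcal/mol. Its class, 60 steps computed alike, has a median of +1.5 kcal/mol for that change, with eight of ten from +1.1 kcal/mol to +1.9 kcal/mol: this step lies inside that span. A next step of this class computed alike: its barrier at M06-2X/def2-TZVP plus the class's median, give or take 0.4 kcal/mol, is what to expect at ωB97M-V/def2-TZVP: it held in eight of ten or more of these steps. Held against this step: the sum, 34.2 kcal/mol, lies 0.3 kcal/mol from the barrier at ωB97M-V/def2-TZVP, 33.9 kcal/mol: inside the allowance.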